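Looking at `C/[C:2](O)=[C:4](/N)C[NH:7][CH:5]=O` and `C[C@@:2](O)([CH:5]=O)[C@:4]1(N)C[NH:7]1` side by side, the forecaster pictured one cyclic event in which electrons would flow out of the carbon-carbon double bond into the formyl carbon and back from the nitrogen lone pair. Let us keep the bookkeeping on the board while we retell that. The formyl carbon C5 sits on the nitrogen N7 in the starting material. C2 carries the methyl and the hydroxyl group, C4 carries the amino group and the methylene that leads on to N7. On the way to the product C2-C5 forms, N7-C4 forms and N7-C5 breaks. N7, C4 and the methylene carbon then make up a three-membered ring, and the reacting atoms C2, C4, N7 and C5 make up a ring of four atoms at the saddle point.

The forecaster reasoned that the hydroxyl and amino groups would make the double bond a good nucleophile toward the formyl carbon. It reasoned that the nitrogen, once partly released from the carbonyl group, would have a lone pair free for the other alkene carbon. Against that, the forecaster argued that the conjugated starting material and its stabilised amide would be given up for an isolated aldehyde and a small ring. The forecaster concluded that the step should cost energy overall and should carry a high barrier. The forecaster thought that the cost of the small ring would appear only once the nitrogen is close to its new partner, so the saddle point should look like the product. It expected the old bond from nitrogen to the formyl carbon to be stretched beyond an amide bond, and it expected the new bond from nitrogen to be slightly longer than that.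

Now we turn to the geometry. At the saddle point the calculation gives 1.58 Å for C2-C5 and 2.16 Å for N7-C4 and 2.17 Å for N7-C5 at the transition state. For comparison, the ends of the path show N7-C5 at 1.35 Å at the reactant end of the path and N7-C4 at 1.47 Å at the product end of the path. For the two bonds at nitrogen, N7-C4 at the transition state, 2.16 Å, and N7-C5, 2.17 Å, are about the same. The motion across the saddle point has a single imaginary frequency of 211i cm-1, and within it N7-C5 makes up 95% of the stretching of the three forming and breaking bonds in the imaginary mode.

How far has each bond gone? A word on the measures: the charges are IAO charges and the bond orders are of Wiberg's kind, in the IAO basis, at B3LYP-D3(BJ)/def2-SVP. By these measures C2-C5 stands at 91% of its change in bond order at the transition state, and N7-C5 stands at 72% of its change in bond order. For the ring-closing bond, N7-C4 stands at 21% of its change in bond order. The nitrogen in between is found as N7 with a charge of -0.32 e at the reactant end of the path and then as N7 with a charge of -0.61 e at the transition state.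

Next we ask how high the saddle point lies. Our convention: unless something else is named, an energy here is an electronic energy at ωB97M-V/def2-TZVP on geometries from B3LYP-D3(BJ)/def2-SVP in the gas phase, and a barrier is counted from the minimum at the reactant end of the path. The calculation gives a barrier of 56.0 kcal/mol in electronic energy above the minimum at the reactant end of the path at ωB97M-V/def2-TZVP//B3LYP-D3(BJ)/def2-SVP in the gas phase. For the step as a whole it gives a reaction energy of 24.5 kcal/mol in electronic energy between the minima at the two ends of the path at ωB97M-V/def2-TZVP//B3LYP-D3(BJ)/def2-SVP in the gas phase.

We can now go through the items one by one. On the barrier, the blind forecast of 48.0 kcal/mol for the barrier in electronic energy above the minimum at the reactant end of the path at ωB97M-V/def2-TZVP//B3LYP-D3(BJ)/def2-SVP in the gas phase came out 8.0 kcal/mol too low. On the position along the path, the blind forecast that the transition state would be late holds: the transition state is late. On the ring-closing distance, the blind forecast of 2.05 Å for N7-C4 at the transition state came out 0.11 Å too short, which counts as a hit. On the bond that breaks, the forecast of 1.95 Å for N7-C5 came out 0.22 Å too short.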